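`C1COC(/[CH:4]=[S+:3]/[O-:5])O1.FC(F)(F)[C:1]#[C:7]C(F)(F)F`

C4 is the carbon of the sulfine: it carries one hydrogen and, as its other substituent, a ring of five atoms, two oxygens and three carbons, joined to C4 through the carbon that stands between the two ring oxygens. C4 is double-bonded to S3, and S3 in turn carries O5, with a formal positive charge drawn on S3 and a formal negative charge on O5. The second molecule is an alkyne whose two triple-bonded carbons, C1 and C7, each carry a trifluoromethyl group. The step as drawn is `C1COC(/[CH:4]=[S+:3]/[O-:5])O1.FC(F)(F)[C:1]#[C:7]C(F)(F)F>>FC(F)(F)[C:1]1=[C:7](C(F)(F)F)[O:5][S:3][C@@H:4]1C1OCCO1`.

The step drawn here, read from left to right, is a 1,3-dipolar cycloaddition of a sulfine (a thiocarbonyl oxide) to an alkyne.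

Reading the two sides against each other, two bonds form: C4-C1 and O5-C7. C4-S3 drops to a single bond, and C1-C7 goes from the triple bond on the left to the double bond on the right. The drawn product holds a new ring of five atoms: C1, C7, O5, S3 and C4. C4 keeps its hydrogen and its ring with the two oxygens; C1 and C7 keep their trifluoromethyl groups. S3 and O5, charged on the left, carry no formal charge on the right. What stays open is the path between the two sides. Where does its transition state lie, how high is it, and what do C4-C1 and O5-C7 do on the way?

Two conventions hold from here on. What follows is electronic energy at B3LYP-D3(BJ)/def2-SVP in the gas phase wherever nothing else is named, with each barrier counted from the complex of the two partners. Charges are IAO charges and bond orders are Wiberg bond orders in the IAO basis.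

Where does the transition state lie? The transition state comes at 43% of the stretch of the path in which the bonds change, and judged by how far the bond changes have come, the transition state is early. The atoms to look at there are the two pairs that the drawn product joins: C4 with C1, and O5 with C7. 43% into the stretch of the path in which the bonds change, the electronic energy at B3LYP-D3(BJ)/def2-SVP in the gas phase stands at 11.8 kcal/mol above the complex of the two partners; C4-C1 is 2.34 Å long (bond order 0.28), O5-C7 is 2.03 Å long (0.33).

How high is that point, counted as a barrier? The climb comes out as a barrier of 11.8 kcal/mol in electronic energy above the complex of the two partners at B3LYP-D3(BJ)/def2-SVP in the gas phase. A second evaluation of the same structure gives a barrier of 18.7 kcal/mol in electronic energy above the complex of the two partners at ωB97M-V/def2-TZVP//B3LYP-D3(BJ)/def2-SVP in the gas phase.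

Do the bond changes fall into separate stages along the path? Along the path the bonds change in one stage. Which of the two new bonds, C4-C1 or O5-C7, has come further at the transition state? O5-C7 and C4-C1 are about equally far along at the transition state. And where does each of them pass the middle of its change? C4-C1 reaches half of its change at 57% of the stretch of the path in which the bonds change, and O5-C7 reaches half of its change at 57% of that stretch.

What do C4-C1 and O5-C7 look like near the close of that stretch? 98% into the stretch of the path in which the bonds change, the electronic energy at B3LYP-D3(BJ)/def2-SVP in the gas phase stands at 35.8 kcal/mol below the complex of the two partners; C4-C1 is 1.65 Å long (bond order 0.95), O5-C7 is 1.37 Å long (1.06). At 98% of that stretch the path is not yet at its end: the energy there lies 32.3 kcal/mol above the minimum at the product end of the path. The calculation gives a -68.1 kcal/mol reaction energy in electronic energy between the minima at the two ends of the path at B3LYP-D3(BJ)/def2-SVP in the gas phase. Oxidised sulfur needs a larger basis than def2-SVP. B3LYP-D3(BJ)/def2-SVP puts this step's reaction energy too low: on the same geometries ωB97M-V/def2-TZVP gives -58.6 kcal/mol.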